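`[BH3-:4][NH3+:3].C[C:1](C)=[N:5]c1ccc(Br)cc1>>[BH2:4][NH2:3].C[CH:1](C)[NH:5]c1ccc(Br)cc1`

`[BH3-:4][NH3+:3].COC(=O)C[N:5]=[C:1](C)C>>[BH2:4][NH2:3].COC(=O)C[NH:5][CH:1](C)C`

As drawn, from left to right, either reaction is a transfer of two hydrogens from an amine borane to an imine.

The single change between the two structures is the group on N5: a 4-bromophenyl group in the 4-bromophenyl member, a (methoxycarbonyl)methyl group in the (methoxycarbonyl)methyl member. N5 is a reacting atom and takes up a new bond in the reaction, and the changed group stands directly on it. In the 4-bromophenyl member, N5 is joined to a carbon of a benzene ring, with the bromine para to that carbon. In the (methoxycarbonyl)methyl member, N5 is joined to a methylene carbon that carries the methyl ester. The rest is common to the two reactions. The hydrogen source is ammonia borane, drawn with a formal negative charge on B4 and a formal positive charge on N3; H4 is bonded to B4 and H3 to N3. The imine has a double bond between N5 and C1, and C1 carries two methyl groups. B4-H4 breaks and H4-C1 forms. H3-N3 breaks and H3-N5 forms. C1-N5 drops to a single bond. The products are aminoborane, with B4 bonded to N3 and no formal charges, and a secondary amine: N5 bears the former H3, the member's group and an isopropyl group whose methine carbon is C1.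

No lower barrier is named where the two lie within 1.0 kcal/mol; the numbers compared are electronic energies in the gas phase; the zero of both barriers is the separated molecules; no structure is optimised anew for either level: the geometries are those of B3LYP-D3(BJ)/def2-SVP.

At M06-2X/def2-TZVP one finds a barrier of 10.8 kcal/mol for the 4-bromophenyl member and of 9.0 kcal/mol for the (methoxycarbonyl)methyl member; the gap is 1.8 kcal/mol, and the lower barrier is the (methoxycarbonyl)methyl member's.

For the 4-bromophenyl member the barrier at ωB97M-V/def2-TZVP is 12.4 kcal/mol, for the (methoxycarbonyl)methyl member it is 10.8 kcal/mol, a gap of 1.6 kcal/mol with the (methoxycarbonyl)methyl member as the lower.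

The 4-bromophenyl member's barrier moves by +1.6 kcal/mol from M06-2X/def2-TZVP to ωB97M-V/def2-TZVP, the (methoxycarbonyl)methyl member's by +1.8 kcal/mol; taken as the (methoxycarbonyl)methyl member's barrier less the 4-bromophenyl member's, the gap is -1.8 kcal/mol at M06-2X/def2-TZVP and -1.6 kcal/mol at ωB97M-V/def2-TZVP, a move of 0.2 kcal/mol.

For the 148 pairs counted in this class, which 122 reactions make up, 1.8 kcal/mol is the median size of a barrier's move and 0.3 kcal/mol that of a gap's; eight of ten gaps move by 0.6 kcal/mol or less; where the gap is called at M06-2X/def2-TZVP, in 90 pairs, the order holds at ωB97M-V/def2-TZVP in 80, turns in none and is too close to call in 10; the count holds this pair too.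

Should a further pair of this class come up, take the gap at M06-2X/def2-TZVP as the estimate of the gap at ωB97M-V/def2-TZVP, usually to within 0.6 kcal/mol; the barriers themselves move at least twice as far: 1.8 kcal/mol in the median against 0.3 kcal/mol; how true either level is lies outside these numbers.

This pair's gap moves by 0.2 kcal/mol, within the 0.6 kcal/mol that eight of ten keep; the pair's order holds: the (methoxycarbonyl)methyl member has the lower barrier at M06-2X/def2-TZVP and at ωB97M-V/def2-TZVP.

How often such an estimate holds was counted on some computed cases of the class; for further cases it may hold less often.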